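Look first at which groups sit on the reacting atoms of the step as drawn: `CC[C@H:8]([CH2:9]C1CC1)[N+:6](C)(C)[O-:1]>>CC/[CH:8]=[CH:9]/C1CC1.C[N:6](C)[OH:1]`. The step drawn here, read from left to right, is a Cope elimination.

What does C8 carry on the left? An ethyl group, one hydrogen, C9 and N6, and the drawing marks C8 as a stereocentre. And C9? A cyclopropyl group, one unnamed hydrogen and H9, the hydrogen to keep your eye on. N6 bears two methyl groups and O1, and you can read a formal plus charge on N6 and a formal minus charge on O1. This is an amine oxide, neutral as a whole molecule.

What stands on the right? Two separate molecules. One is an alkene, with the ethyl group on C8, the cyclopropyl group on C9 and the two groups drawn trans. The other is dimethylhydroxylamine, in which N6 is uncharged and O1 carries the former H9.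

Which bonds are gone? C8-N6 breaks, which parts the two product molecules, and H9-C9 breaks as well. Which are new? H9-O1 forms, and C9-C8 rises to a double bond. C8 and C9 each end up with one hydrogen.

Electronic energies in the gas phase are used throughout; one set of geometries, optimised at B3LYP-D3(BJ)/def2-SVP, serves both levels; each reaction energy is taken between the separate, relaxed molecules of the two sides. This step's reaction energy reads 2.2 kcal/mol at B3LYP-D3(BJ)/def2-SVP and -1.6 kcal/mol at B3LYP-D3(BJ)/def2-TZVP; the shift is -3.8 kcal/mol; the two levels give the reaction energy opposite signs. In this class, with 81 steps counted, the shift has its median at -3.1 kcal/mol; -4.4 kcal/mol to -2.0 kcal/mol holds eight of ten; not among those counted, this step lies inside that span. As to a further step of the class, take 3.1 kcal/mol off the value at B3LYP-D3(BJ)/def2-SVP, and the result estimates that step's reaction energy at B3LYP-D3(BJ)/def2-TZVP, usually to within 1.3 kcal/mol (how far that span reaches from its median); it is the shift's spread that the margin measures: how near either level comes to the true value is another matter. On this step: 2.2 kcal/mol less 3.1 kcal/mol gives -0.9 kcal/mol, where B3LYP-D3(BJ)/def2-TZVP gives -1.6 kcal/mol; the difference, 0.7 kcal/mol, is inside the margin; the rule aside, 3.8 kcal/mol separates the value at B3LYP-D3(BJ)/def2-SVP from the value at B3LYP-D3(BJ)/def2-TZVP.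

How often such an estimate holds was counted on some computed cases of the class; for further cases it may hold less often.

With the geometries unchanged, a better level, ωB97M-V/def2-TZVP, gives this step a reaction energy of +2.3 kcal/mol. In electronic energy the step is therefore uphill, not downhill.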